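In `CC(C)(C)/[CH:8]=[N+:5](/C)[O-:2].FC(F)(F)[C:7]#[CH:1]>>CC(C)(C)[C@H:8]1[N:5](C)[O:2][CH:1]=[C:7]1C(F)(F)F`, what does it take to make C8-C7 and O2-C1, and what has to give way for them?

As drawn, from left to right, this step is a 1,3-dipolar cycloaddition of a nitrone to an alkyne.

Take the new bonds in turn. C8-C7 joins the nitrone carbon to the alkyne carbon that bears the trifluoromethyl group. O2-C1 joins the nitrone oxygen to the terminal alkyne carbon, which carries one hydrogen. Two bonds form, and no bond breaks as drawn. What gives way is multiple bonding: C8-N5, a double bond in the nitrone, drops to a single bond, and C7-C1, a triple bond in the alkyne, drops to a double bond.

Now the molecules themselves. On the left stand two separate ones. The nitrone has a positive formal charge on N5 and a negative formal charge on O2; a methyl group stands on N5 and a tert-butyl group on C8. The alkyne is a chain of three carbons, with three fluorines on the carbon at its far end from C1. On the right stands one molecule with no formal charges, and it holds a ring of five atoms, running C8, N5, O2, C1, C7. In that ring C8 is a stereocentre, drawn as one configuration, with the tert-butyl group and a hydrogen beside its bonds to N5 and C7.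

Both reaction energies are differences between the separate, relaxed molecules of the two sides, product side less reactant side; throughout this class two molecules become one; everything here is at B3LYP-D3(BJ)/def2-SVP in the gas phase, the geometries and harmonic frequencies too; 298.15 K, every species an ideal gas at 1 atm. This step's reaction energy is -59.3 kcal/mol in electronic energy and -42.4 kcal/mol in free energy: a correction of +16.9 kcal/mol. +13.9 kcal/mol is the entropy term by itself: two freely moving molecules have become one, which trades translation and rotation for vibration; beside the entropy term stands +3.0 kcal/mol of zero-point energy and thermal enthalpy. For the 22,021 computed steps of whatever class in which two molecules become one, the largest with 28 non-hydrogen atoms, the corrections have their median at +18.1 kcal/mol; +16.1 kcal/mol to +19.7 kcal/mol holds four in five; where no class is known, add 18.1 kcal/mol to the electronic reaction energy and keep a margin of 2.0 kcal/mol. That margin comes from the classes counted, most of them cycloadditions, and does not hold for every class: many steps that join two molecules add only about 15 kcal/mol. For the 422 steps counted in this class alone the correction has a median of +16.9 kcal/mol and spans +15.4 kcal/mol to +18.3 kcal/mol in four cases of five; the step told here stands inside that range. Knowing the class sharpens the estimate: add 16.9 kcal/mol to the electronic reaction energy of a further step to reach the one in free energy, margin 1.5 kcal/mol (how far that range reaches from its median); the two margins come from how far the corrections scatter; the error of the level itself is in neither. Worked on this step, the rule by the count of molecules gives -41.2 kcal/mol; computed: -42.4 kcal/mol; 1.2 kcal/mol apart, inside the count's margin of 2.0 kcal/mol. With the class's median, -59.3 kcal/mol plus 16.9 kcal/mol, the estimate for this step, -42.4 kcal/mol, meets the computed value to the tenth; here the class's rule comes nearer.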